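On the page stand three partners: `C(=O)(C(C[OH:3])=C)OC.CC(C)[C:4]([n+:9]1ccc(cc1)N1CCCC1)=O.O=[C:7]([O-:1])C>>COC(=O)C(C[O:3][C:4](C(C)C)=O)=C.[OH:1][C:7](=O)C.c1cc(N2CCCC2)cc[n:9]1`. The substrate `C=C(C[OH:3])C(OC)=O` carries a hydroxyl group, O3 bearing H3, on a methylene attached to the inner alkene carbon, and that same alkene carbon bears the methyl ester. In the isobutyryl pyrrolidinopyridinium `N1(CCCC1)c1cc[n+:9](cc1)[C:4](C(C)C)=O`, the acyl carbon C4 is bonded to the ring nitrogen N9, which carries the formal positive charge. A five-membered pyrrolidine ring is attached to the ring carbon opposite N9. The acetate `[C:7](=O)(C)[O-:1]` carries the formal negative charge, drawn on O1. On the right of the arrow, O3 bears the isobutyryl group, the former H3 sits on O1, and N9 is a neutral ring nitrogen. As drawn, O3-C4 and H3-O1 form, while C4-N9 and O3-H3 break.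

As drawn, the step is an acyl transfer from an acyl pyridinium ion to an alcohol, with a carboxylate taking the proton.

The forecaster saw the drawings, the changing bonds, the method and the questions, and no number. The forecaster reasoned that the reactants would lie as a tight ion pair. It expected acetate to be held close to the positive ring and to the hydroxyl group. The forecaster argued that some of this charge attraction would have to be given up at the saddle point. In the gas phase acetate should be a very strong base, and the forecaster judged the acylpyridinium to be a highly activated acyl donor. The forecaster thought the ester group would make the hydroxyl proton slightly more acidic and O3 slightly less nucleophilic, and it reasoned that these effects should largely offset each other. The isopropyl group next to C4 should raise the barrier somewhat as that carbon becomes tetrahedral.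

For the geometry, the forecaster argued that the new carbon-oxygen bond would have to form to a good extent before the pyridine could depart. It pictured C4 as strongly pyramidal, with C4-N9 stretched and O3-C4 fairly short.

Behind both energies and geometries stands OrbMol v2, which is a neural network potential. The potential mimics ωB97M-V/def2-TZVPD. A small network trained on similar steps at the potential's target DFT level corrected each electronic energy. Energies are gas-phase electronic energy, counted from the minimum on the reactant side; at the reactant end the molecules form one complex.

For this step the calculation yields an activation barrier of 14.1 kcal/mol. The blind guess of 10.0 kcal/mol for the barrier was 4.1 kcal/mol too low. Next comes a reaction energy of -15.9 kcal/mol from start to end of the path, with the products still together as one complex. Only one starting arrangement and conformer of the partners was followed.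

Now the structures, beginning with the proton H3. The reactant has O3-H3 of length 1.00 Å at the start of the path, and the saddle point shows an O3-H3 separation of 1.08 Å at the saddle. On the acetate side, the saddle point has H3-O1 of length 1.38 Å in the transition structure, and the product has H3-O1 at 0.98 Å in the path's last minimum.

Wiberg bond orders are those of GFN2-xTB. The saddle point has an O3-H3 bond order of 0.58 in the transition state and an H3-O1 bond order of 0.26. The acetate oxygen O1 also appears in a C7-O1 bond order of 1.34.

The acyl carbon is the other centre to look at. The optimised transition state has O3-C4 measuring 1.97 Å. The guess of 1.75 Å for O3-C4 lay 0.22 Å too short. The same structure carries an O3-C4 bond order of 0.29. The product shows O3-C4 at 1.37 Å at the path's end.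

That leaves the bond to the ring nitrogen. The saddle point has a C4-N9 bond order of 0.81. The reactant has a C4-N9 length of 1.47 Å at the path's reactant end, and the saddle point has C4-N9 measuring 1.54 Å at the saddle point. The guess of 1.65 Å for C4-N9 was 0.11 Å too long. The electronic energies include no zero-point energy, and a hydrogen moves in this step. Not drawn is a hydrogen bond at the start, from H3 to a carboxylate oxygen of the acetate (one bond from C7). At the end of this path the pyridine has left the carbon; a shallow tetrahedral adduct on the way is not ruled out at the reference level.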